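`C[C:4](F)=[CH2:2].C[C:9](=[O:5])[O:7][OH:8]>>C[C@@:4]1(F)[CH2:2][O:8]1.C[C:9]([OH:5])=[O:7]`

`C[C:4](C)=[CH2:2].C[C:9](=[O:5])[O:7][OH:8]>>C[C:4]1(C)[CH2:2][O:8]1.C[C:9]([OH:5])=[O:7]`

Read from left to right, both reactions drawn here are of one class: each is an epoxidation of an alkene by a peracid (the Prilezhaev reaction).

A single group separates the two structures: C4 bears a fluorine atom in the fluoro member and a methyl group in the same position in the methyl member. Beside that group, C4 carries a further methyl group in both members and is joined by a double bond to the methylene carbon C2. The oxidant in both is peracetic acid, in which C9 bears the carbonyl oxygen O5 and the peroxy oxygen O7, while O7 is bonded to O8, and O8 carries H8. In both members, C2-O8 and C4-O8 form, O8-O7 and O8-H8 break, and H8-O5 forms. C2-C4 drops to a single bond, C9-O5 drops to a single bond, and O7-C9 rises to a double bond. The changed group thus sits directly on C4, an atom that forms a new bond to O8. The products are an epoxide closed through C2, C4 and O8, with both substituents still on C4, and acetic acid, in which O5 carries the former H8.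

Both kinds of energy are asked on one set of geometries, optimised at B3LYP-D3(BJ)/def2-SVP, with the harmonic frequencies from there; a gap is called only where it is larger than 1.0 kcal/mol; both members' barriers are counted from the separated molecules; the level and the medium stay the same throughout: B3LYP-D3(BJ)/def2-SVP, in the gas phase; the zero-point-corrected energy is the electronic energy plus the zero-point energy of the harmonic vibrations.

The fluoro member's barrier stands at 13.5 kcal/mol and the methyl member's at 10.9 kcal/mol in electronic energy; the methyl member's is the lower by 2.6 kcal/mol.

In the zero-point-corrected energy, the fluoro member has a barrier of 13.3 kcal/mol and the methyl member one of 10.7 kcal/mol; the methyl member's is the lower by 2.6 kcal/mol.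

Going from electronic energy to the zero-point-corrected energy, the barrier of the fluoro member moves by -0.2 kcal/mol, that of the methyl member by -0.2 kcal/mol: taken as the methyl member's barrier less the fluoro member's, the gap is -2.6 kcal/mol before the change and after, no move to the tenth.

Across 551 counted pairs of 404 reactions in this class, by size, the median move is 0.2 kcal/mol for a barrier and 0.1 kcal/mol for a gap, and eight gaps of ten move by 0.3 kcal/mol or less; counted over the 390 pairs whose gap is called in electronic energy: the same order in the zero-point-corrected energy in 380, the other order in none, too close to call in 10; the count holds this pair too.

Should a further pair of this class come up, the gap in the zero-point-corrected energy is estimated as the gap in electronic energy, plus or minus 0.3 kcal/mol in eight cases of ten; a barrier by itself moves by 0.2 kcal/mol in the median, at least twice as far as a gap (0.1 kcal/mol); none of these numbers says how accurate the harmonic treatment is.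

This pair's own move of the gap, 0.0 kcal/mol, lies within the 0.3 kcal/mol of eight in ten; the order of the two holds, with the methyl member the lower in electronic energy as in the zero-point-corrected energy.

How often such an estimate holds was counted on some computed cases of the class; for further cases it may hold less often.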